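In `CO[C:4]([O:1][CH2:8][C:5](CC(C)C)=[CH2:3])=[CH2:2]` the carbon C4 carries two oxygen substituents, the methoxy group and O1, and is doubly bonded to the methylene end C2. O1 is joined through the methylene C8 to C5, which bears an isobutyl group and a double bond to the methylene end C3. The product `CO[C:4](=[O:1])[CH2:2][CH2:3][C:5](CC(C)C)=[CH2:8]` is a methyl ester. On the way to it C2-C3 forms and O1-C8 breaks. C4-O1 rises to a double bond, and so does C8-C5. C2-C4 drops to a single bond, and so does C5-C3. The reacting atoms form a ring of six atoms at the transition state, in a chair shape.

The forecaster reasoned that the methoxy group on C4 would push electron density into the vinyl double bond and would steady positive charge building on C4 as the carbon-oxygen bond stretches. It therefore expected a barrier below that of an unsubstituted allyl vinyl ether. The isobutyl group on C5 was expected to change the barrier only slightly. For the reaction energy the forecaster argued that a carbon-carbon double bond and a carbon-oxygen single bond would be traded for a carbonyl and a carbon-carbon single bond. It thought that the methoxy group should stabilise the new ester carbonyl further, and it expected a step more strongly downhill than the parent rearrangement.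

A word on convention comes before any energy: barriers are counted from the reactant at its lowest located minimum; unless something else is named they are given in electronic energy, in the gas phase, at ωB97M-V/def2-TZVP//B3LYP-D3(BJ)/def2-SVP. For this chair saddle point the calculation yields a barrier of 26.1 kcal/mol in electronic energy above the reactant at its lowest located minimum at ωB97M-V/def2-TZVP//B3LYP-D3(BJ)/def2-SVP in the gas phase. The blind forecast of 24.0 kcal/mol for the barrier in electronic energy above the reactant at its lowest located minimum at ωB97M-V/def2-TZVP//B3LYP-D3(BJ)/def2-SVP in the gas phase came out 2.1 kcal/mol too low. Across the whole step, reactant to ester, there is a reaction energy of -36.5 kcal/mol in electronic energy between the separate, relaxed molecules of the two sides at ωB97M-V/def2-TZVP//B3LYP-D3(BJ)/def2-SVP in the gas phase. On this second quantity, the blind forecast of -26.0 kcal/mol for the reaction energy in electronic energy between the separate, relaxed molecules of the two sides at ωB97M-V/def2-TZVP//B3LYP-D3(BJ)/def2-SVP in the gas phase came out 10.5 kcal/mol too high.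

The same saddle point can be quoted from another starting point. Counting from where the path itself ends on the reactant side leaves a barrier of 22.7 kcal/mol in electronic energy above the minimum at the reactant end of the path at ωB97M-V/def2-TZVP//B3LYP-D3(BJ)/def2-SVP in the gas phase.

The level of theory is the other variable examined. With the geometries unchanged, keeping the structures of the saddle point and of the minima on both sides as B3LYP-D3(BJ)/def2-SVP gave them, the barrier in electronic energy above the reactant at its lowest located minimum in the gas phase is 21.8 kcal/mol at B3LYP-D3(BJ)/def2-SVP, 19.5 kcal/mol at B3LYP-D3(BJ)/6-31G(d), 26.9 kcal/mol at M06-2X/6-31G(d), 28.0 kcal/mol at ωB97X-D/def2-SVP and 26.1 kcal/mol at ωB97M-V/def2-TZVP. Relative to the geometry's own level, going from B3LYP-D3(BJ)/def2-SVP to B3LYP-D3(BJ)/6-31G(d)//B3LYP-D3(BJ)/def2-SVP, in electronic energy in the gas phase, lowers the barrier, counted from the reactant at its lowest located minimum, by 2.3 kcal/mol. A change of functional acts in the opposite sense: going from B3LYP-D3(BJ)/def2-SVP to M06-2X/6-31G(d)//B3LYP-D3(BJ)/def2-SVP, in electronic energy in the gas phase, raises the barrier, counted from the reactant at its lowest located minimum, by 5.1 kcal/mol. Finally, going from B3LYP-D3(BJ)/def2-SVP to ωB97X-D/def2-SVP//B3LYP-D3(BJ)/def2-SVP, in electronic energy in the gas phase, raises the barrier, counted from the reactant at its lowest located minimum, by 6.3 kcal/mol.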